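`COC(=O)c1cccc([C:6]#[N+:8][S-:4])c1.CO[CH:3]=[CH2:5]>>COC(=O)c1cccc([C:6]2=[N:8][S:4][CH2:5][C@@H:3]2OC)c1`

`COC(=O)c1cccc([C:6]#[N+:8][S-:4])c1.C[CH:3]=[CH2:5]>>COC(=O)c1cccc([C:6]2=[N:8][S:4][CH2:5][C@@H:3]2C)c1`

One class holds both reactions shown: taken from left to right as drawn, either one is a 1,3-dipolar cycloaddition of a nitrile sulfide to an alkene.

The methoxy member and the methyl member differ in one group, the group on C3: a methoxy group in the methoxy member, a methyl group in the methyl member. Two molecules stand on the left-hand side of each reaction. One, common to both, is a benzene ring that bears an ester group and, meta to it, the chain C6-N8-S4, with C6 triple-bonded to N8, a formal positive charge on N8 and a formal negative charge on S4. The other is an alkene, whose double bond C3-C5 joins C3, the carbon that bears the group, to the terminal methylene carbon C5. One molecule stands on the right-hand side of each reaction: C6, N8, S4, C5 and C3 make up a ring of five atoms, and the formal charges are gone. Two bonds are new there: C6-C3 forms between the two carbons, and S4-C5 forms between sulfur and the methylene carbon. C6-N8, triple on the left-hand side, is double on the right-hand side, and C3-C5 drops to a single bond. Every atom pair bonded on the left-hand side is still bonded on the right-hand side. The changed group stands directly on C3, an atom whose bonds change: on the left-hand side on an alkene carbon, on the right-hand side on a ring carbon bonded to C6 and C5. Oxygen is the atom attached to C3 in the methoxy member, carbon in the methyl member.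

Reactants and products keep their gas-phase structures, and the solvent model is applied to these in a single-point calculation; which member has the lower, that is the more negative, reaction energy is said only for differences above 1.0 kcal/mol; right-hand side less left-hand side, taken between the separate, relaxed molecules of the two sides: that is either member's reaction energy; neither the kind of energy nor the level changes: each number is an electronic reaction energy at B3LYP-D3(BJ)/def2-SVP. In the gas phase, -40.2 kcal/mol is computed as the reaction energy of the methoxy member, -45.1 kcal/mol as that of the methyl member; the methyl member's reaction energy is the lower of the two, by 4.9 kcal/mol. The methoxy member's reaction energy in a conductor-like polarizable continuum model of toluene amounts to -39.3 kcal/mol, the methyl member's to -44.4 kcal/mol: the methyl member is lower in reaction energy by 5.1 kcal/mol. The difference, the methyl member's reaction energy less the methoxy member's, is itself a reaction energy: that of a formal exchange, the methyl member's reaction run forwards and the methoxy member's run backwards. The step from the gas phase to the conductor-like model of toluene changes the reaction energy of the methoxy member by +0.9 kcal/mol and that of the methyl member by +0.7 kcal/mol; that takes the difference from -4.9 kcal/mol to -5.1 kcal/mol: a change of 0.2 kcal/mol. From 621 reactions of this class 1,131 pairs were formed and counted: the median sizes are 1.4 kcal/mol for the shift of a reaction energy and 0.4 kcal/mol for the change of a difference; in eight pairs out of ten the change stays at 0.8 kcal/mol or less; for the 879 pairs that can be ranked in the gas phase, the ranking in the conductor-like model of toluene is the same in 854, reversed in 1 and too close to call in 24; this pair is part of that count. Looking ahead to the next pair of this class, carry the difference in the gas phase over unchanged; eight times out of ten the difference in the conductor-like model of toluene lies within 0.8 kcal/mol of that; of the 879 ranked pairs the ranking survives in 854; single reaction energies are shifted at least twice as much, 1.4 kcal/mol against 0.4 kcal/mol in the median; the accuracy of the continuum model is not what these counts test. Held against that rule, this pair's difference changes by 0.2 kcal/mol, within the rule's 0.8 kcal/mol; and the methyl member keeps the lower reaction energy from the gas phase to the conductor-like model of toluene.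

How often such an estimate holds was counted on some computed cases of the class; for further cases it may hold less often.

B3LYP-D3(BJ)/def2-SVP puts the gas-phase reaction energies too high: on the same geometries ωB97M-V/def2-TZVP gives -48.0 kcal/mol for the methoxy member and -53.1 kcal/mol for the methyl member.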